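What sits on the reacting atoms of `C=[C:3](C)[C:9]#N.O[NH2:8]>>C=[CH:3]C.N#[C:9][NH:8]O`? C3 is an alkene carbon with three neighbours: the methylene end across its double bond, a methyl group, and C9, the carbon of a cyano group. N8 is a nitrogen that carries a hydroxyl group, one hydrogen, and H8. The steps of one class all share one pattern of changing bonds between the same elements; in this step a carbon-hydrogen bond forms, a carbon-nitrogen bond forms, a carbon-carbon bond breaks and a hydrogen-nitrogen bond breaks; the members are steps that start from two molecules, taken from a public data set and computed anew. Membership goes by the changing bonds and by which of them share an atom, not by what else the molecules bear; the largest member has 10 non-hydrogen atoms.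

Which molecules meet? One partner, `C=C(C)C#N`, is methacrylonitrile, an alkene whose cyano group stands directly on the double bond. The other, `NO`, is hydroxylamine, a nitrogen-oxygen single bond with hydrogens on both ends and no carbon at all.

Which bonds change? C3-C9 breaks, which takes the cyano group off the alkene carbon. N8-H8 breaks as well, which takes H8 off the nitrogen. C3-H8 forms and C9-N8 forms: the hydrogen and the cyano group trade partners.

How are the reacting atoms joined at the saddle point? C3, C9, N8 and H8 make up a ring of four atoms.

What is new in the products? In `C=[CH:3]C`, propene, C3 bears the former H8 where the cyano group stood. In `N#[C:9][NH:8]O`, C9 bears N8, which holds the hydroxyl group and one hydrogen.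

Both barriers are electronic energies in the gas phase, counted from the separated molecules, on geometries from B3LYP-D3(BJ)/def2-SVP.

This step's barrier is 90.7 kcal/mol at M06-2X/def2-TZVP and 90.9 kcal/mol at ωB97M-V/def2-TZVP: it moves by +0.2 kcal/mol. That move has a median of +0.6 kcal/mol in its class (90 steps computed alike) and runs from +0.1 kcal/mol to +1.1 kcal/mol in eight of ten: this step lies inside that span. The barrier at ωB97M-V/def2-TZVP of a next step computed alike is estimated by its barrier at M06-2X/def2-TZVP with the class's median added, give or take 0.5 kcal/mol: the sum lay that near in eight of ten or more of the steps counted. For this step the sum of 90.7 kcal/mol and the median is 91.3 kcal/mol; the barrier at ωB97M-V/def2-TZVP is 90.9 kcal/mol, 0.4 kcal/mol away, within the allowance; without the median the distance is 0.2 kcal/mol; here the barrier at M06-2X/def2-TZVP taken as it is lies nearer than the sum. The 90 steps counted include this step.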